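At the reactant end of the path two separate molecules lie side by side, `CC[C:3]#[N+:8][O-:6]` and `CO/[CH:9]=[CH:7]/C#N`. In the nitrile oxide, C3 carries the ethyl group and is drawn with a triple bond to N8, which bears the formal positive charge; O6, on the other side of N8, bears the formal negative charge. In the alkene, C9 carries the methoxy group and C7 the cyano group, and the two substituents stand trans across the double bond. The product is `CC[C:3]1=[N:8][O:6][C@H:9](OC)[C@H:7]1C#N`, a ring of five atoms as drawn. To reach it, C3-C7 forms and O6-C9 forms. In the drawn structures C3-N8 drops to a double bond and C7-C9 drops to a single bond. The atoms C3, N8, O6, C9 and C7 are the reacting atoms, and at the transition state they form a ring of five atoms.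

Three questions are open. Where on the path does the transition state lie? How high is it? How far has each of the two new bonds come at a given point of the path? To speak of progress a measure is needed: bond orders are Wiberg bond orders in the IAO basis. For the energies, what follows is electronic energy at B3LYP-D3(BJ)/def2-SVP in the gas phase wherever nothing else is named, with each barrier counted from the complex of the two partners.

The place to look on the climb is the pair of gaps between the two molecules, carbon to carbon on one side and oxygen to carbon on the other. In the calculation, 26% into the stretch of the path in which the bonds change, the electronic energy at B3LYP-D3(BJ)/def2-SVP in the gas phase stands at 17.2 kcal/mol above the complex of the two partners; C3-C7 is 2.27 Å long (bond order 0.22), O6-C9 is 2.31 Å long (0.18).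

The next thing to ask is where the summit stands relative to the whole stretch of bond change. According to the computed path, the transition state lies at 33% of the stretch of the path in which the bonds change, and judged by how far the bond changes have come, the transition state is early. Its height comes out as a 17.7 kcal/mol barrier in electronic energy above the complex of the two partners at B3LYP-D3(BJ)/def2-SVP in the gas phase. A single-point energy on the same geometry yields a 19.9 kcal/mol barrier in electronic energy above the complex of the two partners at ωB97M-V/def2-TZVP//B3LYP-D3(BJ)/def2-SVP in the gas phase.

Beyond the summit the question is when each new bond reaches the midpoint of its change. For the carbon-carbon bond, C3-C7 is half changed at 44% of the stretch of the path in which the bonds change; for the oxygen-carbon bond, O6-C9 is half changed at 57% of that stretch. As to the shape of the whole event, along the path the bonds change in one stage.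

What remains is the product end, where the ring is closed and the two gaps have become ring bonds; the lengths, the bond orders and the energy of the closed ring are the things to read there. At that end, 99% into the stretch of the path in which the bonds change, the electronic energy at B3LYP-D3(BJ)/def2-SVP in the gas phase stands at 22.8 kcal/mol below the complex of the two partners; C3-C7 is 1.55 Å long (bond order 0.93), O6-C9 is 1.55 Å long (0.83).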